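`C[N+:3](=[CH2:7])[CH2-:8].C1COC(C[C:9]#[CH:5])O1`

Take the ring of five atoms in which the bonds change, and walk round it with me: C7, N3, C8, C9, C5, and back to C7. Three of these atoms belong to one partner and two to the other. Here is the reaction as drawn: `C[N+:3](=[CH2:7])[CH2-:8].C1COC(C[C:9]#[CH:5])O1>>C[N:3]1[CH2:7][CH:5]=[C:9](CC2OCCO2)[CH2:8]1`. As drawn, from left to right, this step is a 1,3-dipolar cycloaddition of an azomethine ylide to an alkyne.

Start with the left partner, `[CH2:7]=[N+:3]([CH2-:8])C`. What do you see? N3 carries a methyl group and the positive charge, C7 is joined to it by a double bond, and C8 is joined to it by a single bond and carries the negative charge. Now the right partner, `[CH:5]#[C:9]CC1OCCO1`. What joins its two reacting atoms? A triple bond between C9 and C5. C5 carries a hydrogen. C9 carries a methylene group, and that group leads on to a ring of five atoms with two oxygens in it.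

And the product, `C[N:3]1[CH2:7][CH:5]=[C:9](CC2OCCO2)[CH2:8]1`? Read round its nitrogen ring and you find a neutral N3, single bonds from N3 to C7 and to C8, and a double bond between C5 and C9. Two bonds form: C7-C5 and C8-C9. C7-N3 drops to a single bond.

What remains open belongs to the path. For everything that comes next, the level is B3LYP-D3(BJ)/def2-SVP in the gas phase, the energies are given in electronic energy and a barrier is counted from the complex of the two partners, unless something else is named. Bond orders are Wiberg bond orders in the IAO basis.

Where does the transition state lie? 25% of the stretch of the path in which the bonds change lies before the transition state. Is it early or late? Early or late is judged here by the bond orders: on average the two forming bonds have come 17% of their way at the transition state (early under 40%, late over 60%), which makes it early; the place on the way, in per cent of the stretch, is a second measure. How high is it? You get a barrier of 2.7 kcal/mol at B3LYP-D3(BJ)/def2-SVP in the gas phase, in electronic energy, above the complex of the two partners. Beside it stands a barrier of 3.9 kcal/mol at ωB97M-V/def2-TZVP//B3LYP-D3(BJ)/def2-SVP in the gas phase, in electronic energy, above the complex of the two partners.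

Now look at the atoms C7, C5, C8 and C9: once 25% of the stretch of the path in which the bonds change lies behind, the electronic energy at B3LYP-D3(BJ)/def2-SVP in the gas phase has come to 2.7 kcal/mol above the complex of the two partners; C7-C5 measures 2.54 Å (bond order 0.20), C8-C9 measures 2.53 Å (0.19).

Do C7-C5 and C8-C9 change together, or one after the other? Along the path C7-C5 and C8-C9 change together. Where does each reach the midpoint of its change? C7-C5 reaches half of its change at 50% of the stretch of the path in which the bonds change, and C8-C9 reaches half of its change at 51% of that stretch. The path runs in one stage.

Turn then to C7-C5 and C8-C9 once more: once 98% of the stretch of the path in which the bonds change lies behind, the electronic energy at B3LYP-D3(BJ)/def2-SVP in the gas phase has come to 64.9 kcal/mol below the complex of the two partners; C7-C5 measures 1.60 Å (bond order 0.97), C8-C9 measures 1.60 Å (0.95).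

At 98% of that stretch the path is not yet at its end: the energy there lies 17.0 kcal/mol above the minimum at the product end of the path. The calculation gives a -81.9 kcal/mol reaction energy at B3LYP-D3(BJ)/def2-SVP in the gas phase, in electronic energy, between the minima at the two ends of the path.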